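Take the step `C[c:5]1[n:3][n:4](C2OCCO2)[c:7](=O)[o:9]1>>C[C:5]#[N+:3][N-:4]C1OCCO1.O=[C:7]=[O:9]` and start with the groups at its reacting atoms. C5 carries a methyl group, C7 carries a carbonyl oxygen outside the ring, and N4 carries a saturated ring, attached through the carbon that stands between that ring's two oxygens.

The step drawn here, read from left to right, is a loss of carbon dioxide from a 1,3,4-oxadiazol-2(3H)-one to a nitrile imine.

What is the molecule on the left? It is a neutral ring of five atoms, with C5, N3, N4, C7 and O9 as its members, and the saturated ring on N4 is a second ring of five atoms. Which bonds are gone on the right? C5-O9 breaks and N4-C7 breaks, and the ring opens at both places. Which bonds are new? You will find no pair of atoms joined on the right that was unjoined on the left. What do you have on the product side, then? You have two separate molecules. One is carbon dioxide, with C7 at its centre and O9 as one of its two oxygens, and C7-O9 is drawn as a double bond. The other is an open chain in which C5-N3 is drawn as a triple bond. N3 bears a formal positive charge, and N4, bonded to N3 and the saturated ring, bears a formal negative charge.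

Electronic energies in the gas phase are used throughout; each reaction energy is taken between the separate, relaxed molecules of the two sides; one set of geometries, optimised at B3LYP-D3(BJ)/def2-SVP, serves both levels.

The reaction energy of this step is 42.6 kcal/mol at B3LYP/def2-SVP, 47.6 kcal/mol at B3LYP-D3(BJ)/def2-SVP; the shift is +5.0 kcal/mol.

Among the 111 steps counted for this class, the median shift is +4.6 kcal/mol and eight of ten fall between +3.9 kcal/mol and +5.1 kcal/mol; among those counted, this step lies inside that span.

Given a further step of the class, add 4.6 kcal/mol to its reaction energy at B3LYP/def2-SVP to estimate the one at B3LYP-D3(BJ)/def2-SVP, allowing 0.7 kcal/mol, as far as that span reaches from the median; the margin is on the shift between the two levels alone, not on how accurate either level is.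

On this step: 42.6 kcal/mol plus 4.6 kcal/mol gives 47.2 kcal/mol; the calculation at B3LYP-D3(BJ)/def2-SVP has 47.6 kcal/mol, 0.4 kcal/mol away, inside the margin.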